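Which bonds have to be made and which have to change in `COC(=O)[C:4](C)=[N+:6]=[N-:5].Cl[C:9]#[CH:8]>>COC(=O)[C@:4]1(C)[N:6]=[N:5][CH:8]=[C:9]1Cl`? C4-C9 forms, N5-C8 forms, and no bond breaks. C4-N6 drops to a single bond and C9-C8 drops to a double bond.

What do the two partners bring to these bonds? The diazo partner is a chain of three atoms. C4 carries the ester group and a methyl group and is doubly bound to N6, which bears the positive formal charge. N6 is doubly bound to the terminal atom N5, which bears the negative formal charge. The alkyne partner has a triple bond between C9, which carries chlorine, and C8, which carries hydrogen.

Which end meets which? The carbon end of the chain, C4, joins the chlorine-bearing C9. The nitrogen end, N5, joins the hydrogen-bearing C8. Each end of the chain takes one end of the triple bond, so a five-membered ring closes.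

What does the product look like as drawn? Going round the ring, C4 is singly bound to N6, N6 is doubly bound to N5, N5 is singly bound to C8, C8 is doubly bound to C9, and C9 is singly bound to C4. The formal charges are gone. C4 now has four different neighbours, the ester carbon, the methyl carbon, N6 and C9, and it is a stereocentre. Chlorine stays on C9 and hydrogen stays on C8.

What lies between the two sides of the arrow? C4-C9 and N5-C8 form in the same step. At the saddle point the reacting atoms form a ring of five atoms, and the ester carbonyl group is s-trans to the reacting C4-N6 double bond.

How high is the pass to that saddle point?

Energies are electronic, at B3LYP-D3(BJ)/def2-SVP; the barrier is counted from the complex of the two partners; each number in a solvent rests on single points at the gas-phase geometries and is set against the gas phase; 0.5 kcal/mol or less counts as about the same. The calculation gives this step a barrier of 18.9 kcal/mol in the gas phase.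

For acetonitrile, the conductor-like model raises the barrier by 0.6 kcal/mol; SMD lowers it by 0.1 kcal/mol: the second counts as about the same as in the gas phase. For toluene, the conductor-like model raises the barrier by 0.4 kcal/mol; SMD lowers it by 0.1 kcal/mol: both count as about the same as in the gas phase. Between the two solvents in the conductor-like model the barrier differs by 0.2 kcal/mol, which counts as about the same.

By charge is meant the IAO charge. The labelled atoms are C4 with its ester and methyl groups, N6 and N5 of the diazo chain, and C9 and C8 of the alkyne; at them C4-C9 forms, N5-C8 forms, C4-N6 drops to a single bond and C9-C8 drops to a double bond. The labelled atoms bear 0.19 e less charge, whatever its sign, at the transition state than at the reactant end of the path. In every 100 steps computed alike whose labelled atoms bear over 0.10 e less charge, signs aside, at the transition state, acetonitrile in the conductor-like model lowers the barrier in 31, raises it in 34 and leaves it about the same in 35: this step belongs to the 34 with the higher barrier; in SMD acetonitrile leaves this step's barrier about the same.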